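The reaction `CO[CH:2]=[C:1]=O.CC(Cl)=[C:5]=[O:4]>>CO[C@H:2]1[C:1](=O)[O:4]/[C:5]1=C(\C)Cl` asks for four bond changes: C2-C5 forms, C1-O4 forms, C2-C1 drops to a single bond and C5-O4 drops to a single bond. Both partners are ketenes, and each holds a chain of three atoms joined by two double bonds. In `CO[CH:2]=[C:1]=O` the chain runs from C2, which carries a methoxy group and a hydrogen, through C1 to an oxygen. In `CC(Cl)=[C:5]=[O:4]` it runs from a carbon carrying a methyl group and a chlorine, through C5 to O4. The two ketenes play different parts. In `CO[CH:2]=[C:1]=O` the double bond put to use is C2-C1, and the oxygen on C1 remains a carbonyl oxygen. In `CC(Cl)=[C:5]=[O:4]` the double bond put to use is C5-O4, and the carbon-carbon double bond at C5 remains in place. Now walk round the product: C2 is bonded to C1 and C5, and O4 is bonded to C1 and C5, so a four-membered ring closes, and the product is a lactone with C1 as its carbonyl carbon. C1 and C5 each stand between C2 and O4. Outside the ring, C1 carries its carbonyl oxygen, and C5 carries the double bond to the outer carbon with the methyl group and the chlorine. C2 keeps its methoxy group and its hydrogen and, with four different substituents, is a stereocentre in the product. C2-C5 and C1-O4 form in the same step, which starts from the complex of the two ketenes. How high is the barrier of this step? No structure was relaxed in a solvent: each number there rests on single points at the gas-phase geometries and is set against the gas phase; energies are electronic, at B3LYP-D3(BJ)/def2-SVP, the barrier counted from the complex of the two partners; 0.5 kcal/mol or less counts as about the same. For this step the calculation gives a barrier of 12.6 kcal/mol in the gas phase. In acetonitrile the conductor-like model lowers the barrier by 0.7 kcal/mol and SMD lowers it by 1.0 kcal/mol. In toluene the conductor-like model lowers the barrier by 0.4 kcal/mol and SMD lowers it by 0.6 kcal/mol: the first counts as about the same as in the gas phase. Acetonitrile and toluene leave the barrier about where the other does, 0.3 kcal/mol apart, both in the conductor-like model. By charge is meant the IAO charge. The labelled atoms are C1 and C2 of `CO[CH:2]=[C:1]=O` and C5 and O4 of `CC(Cl)=[C:5]=[O:4]`: at them C2-C5 forms, C1-O4 forms, C2-C1 drops to a single bond and C5-O4 drops to a single bond. The labelled atoms bear about as much charge, whatever its sign, at the transition state as at the reactant end of the path. Take 100 steps computed alike whose labelled atoms bear about as much charge, signs aside, at the transition state: acetonitrile in the conductor-like model lowers the barrier in 48 of them, leaves it about the same in 35 and raises it in 17; this step is among the 48 with the lower barrier; in SMD acetonitrile lowers this step's barrier.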